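Look at the two reactants as drawn, `N[CH:7]=[O:3]` and `C/[C-:2]=[NH+:5]\[CH3:9]`. In the first, the carbonyl carbon C7 carries an amino group, one hydrogen and the double bond to O3. In the second, N5 bears a formal positive charge and holds both H5 and the methyl carbon C9, while its neighbour C2 bears the formal negative charge and a methyl group of its own.

Which bonds have to change? Compare with the products, `C[C:2]#[N:5]` and `N[CH:7]([OH:3])[CH3:9]`. O3-H5 forms and C7-C9 forms. H5-N5 breaks and C9-N5 breaks. The reacting atoms N5, C9, C7, O3 and H5 make a ring of five atoms at the saddle point.

What would you guess without a computer? The forecaster reasoned that handing a methyl group from nitrogen to carbon should be costly, with two long partial bonds around the migrating carbon. It thought that the amino group should weaken the appetite of C7 for the incoming carbon. The forecaster judged the proton transfer to be cheap, since H5 was thought to sit on a positive nitrogen opposite a good acceptor. The forecaster therefore expected the bond to hydrogen to be stretched a good deal at the saddle point and the bond to methyl to be only partly broken. It also expected a strong driving force, which should pull the barrier below that of a bare methyl transfer.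

The saddle point and the energies are the RGD1 data set's: electronic energies at B3LYP-D3/TZVP in the gas phase, each side as the set optimised it, each molecule on its own. The set assigned the saddle point to this reaction with a trained classifier and reports no path followed from it at a DFT level. Bond orders (Wiberg, IAO basis) and IAO charges are ours, at B3LYP-D3(BJ)/def2-SVP on the set's geometries.

How long are the four bonds at the saddle point? The calculation gives lengths of 1.32 Å for O3-H5 and 2.55 Å for C7-C9 and 1.14 Å for H5-N5 and 2.41 Å for C9-N5 at the transition state. On the bond to hydrogen: the forecast of 1.30 Å for H5-N5 is 0.16 Å longer than the calculated value. On the bond to methyl: the forecast of 2.05 Å for C9-N5 is 0.36 Å shorter than the calculated value.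

How far has each breaking bond come? In shares of bond order, H5-N5 stands at 34% of its change in bond order, and C9-N5 stands at 74% of its change in bond order. On these two breaking bonds: the blind forecast that H5-N5 would be further along than C9-N5 at the transition state does not hold: at the transition state, H5-N5 is less advanced than C9-N5. The two forming bonds can be read the same way: O3-H5 stands at 34% of its change in bond order at the transition state, and C7-C9 stands at 25% of its change in bond order. What does the migrating carbon carry there? The calculation gives C9 with a charge of -0.68 e. Where does the saddle point stand overall? Here on average the four forming and breaking bonds stand at 42% of their change in bond order, and this is a central transition state.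

Now, how high is it? The calculation gives a barrier above the separate reactants that comes to 42.9 kcal/mol. On that height: the blind forecast of 35.0 kcal/mol for the barrier lies 7.9 kcal/mol under the calculated value. For the two sides you get a reaction energy that comes to -36.5 kcal/mol. For the way back the calculation gives a reverse barrier above the separate products that comes to 79.4 kcal/mol.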